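How far does the barrier of this one saddle point differ from level to level?

Start with the bonds to be made and broken, as drawn in `Clc1ccccc1/[CH:1]=[CH:5]\[CH2:6][SiH3:3]>>Clc1ccccc1[C@H:1]([SiH3:3])[CH:5]=[CH2:6]`: Si3-C1 has to form and Si3-C6 has to break. The silyl group stands on C6 in the reactant and on C1 in the product. In the same step, C6-C5 rises to a double bond and C5-C1 drops to a single bond. The chlorinated benzene ring stays on C1 on both sides of the arrow, and the chlorine stays on the ring carbon next to the one that bears C1. As drawn, from left to right, this step is a 1,3-silyl shift of an allylsilane.

Two questions are open now. How high is the barrier at the level that supplied the structures? And what do the other levels give for those same structures? The saddle point and the minima on both sides were optimised at B3LYP-D3(BJ)/def2-SVP, and each of the other levels is a single point on those geometries. Unless something else is named, an energy here is an electronic energy at B3LYP-D3(BJ)/def2-SVP in the gas phase and a barrier is counted from the reactant at its lowest located minimum.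

For this step, the calculation finds a barrier of 47.9 kcal/mol at B3LYP-D3(BJ)/def2-SVP in the gas phase, in electronic energy, above the reactant at its lowest located minimum. Between the two ends of the step stands a 4.2 kcal/mol reaction energy at B3LYP-D3(BJ)/def2-SVP in the gas phase, in electronic energy, between the reactant and the product, each at its lowest located minimum.

Let us take the levels one at a time, beginning with the same functional and another basis set. This single point yields a barrier of 48.3 kcal/mol at B3LYP-D3(BJ)/6-31G(d)//B3LYP-D3(BJ)/def2-SVP in the gas phase, in electronic energy, above the reactant at its lowest located minimum. For the two ends of the step, it yields a 5.1 kcal/mol reaction energy at B3LYP-D3(BJ)/6-31G(d)//B3LYP-D3(BJ)/def2-SVP in the gas phase, in electronic energy, between the reactant and the product, each at its lowest located minimum. Going from B3LYP-D3(BJ)/def2-SVP to B3LYP-D3(BJ)/6-31G(d)//B3LYP-D3(BJ)/def2-SVP, in electronic energy in the gas phase, moves the barrier, counted from the reactant at its lowest located minimum, by 0.4 kcal/mol: the two values count as about the same.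

Now change the functional and the basis set in one move, again as a single point on the structures we began with. Here the saddle point comes out with a barrier of 50.3 kcal/mol at ωB97X-D/6-311+G(d,p)//B3LYP-D3(BJ)/def2-SVP in the gas phase, in electronic energy, above the reactant at its lowest located minimum. The two ends of the step are separated by a 4.4 kcal/mol reaction energy at ωB97X-D/6-311+G(d,p)//B3LYP-D3(BJ)/def2-SVP in the gas phase, in electronic energy, between the reactant and the product, each at its lowest located minimum. Going from B3LYP-D3(BJ)/def2-SVP to ωB97X-D/6-311+G(d,p)//B3LYP-D3(BJ)/def2-SVP, in electronic energy in the gas phase, raises the barrier, counted from the reactant at its lowest located minimum, by 2.4 kcal/mol.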